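`O=[S:7]1(=O)[CH2:4][CH:2]=[CH:5][C@@H:8]1c1cccc(F)c1>>O=[S:7]=O.Fc1cccc(/[CH:8]=[CH:5]\[CH:2]=[CH2:4])c1`

`O=[S:7]1(=O)[CH2:4][CH:2]=[CH:5][C@H:8]1Cl>>O=[S:7]=O.Cl/[CH:8]=[CH:5]\[CH:2]=[CH2:4]`

One class holds both reactions shown: taken from left to right as drawn, either one is a cheletropic loss of sulfur dioxide from a 3-sulfolene to a diene.

The 3-fluorophenyl member and the chloro member share one frame. On the left-hand side of each stands a five-membered ring of one sulfur and four carbons, with two oxygens on the sulfur and one carbon-carbon double bond in the ring. On the right-hand side of each stand sulfur dioxide and an open-chain diene. Reading the labels, the ring runs S7, C4, C2, C5, C8 and back to S7, with C4 a methylene carbon and the double bond at C2-C5. Two bonds are gone on the right-hand side, C4-S7 and C8-S7, so S7 keeps only its two oxygens. In the chain of four carbons, C4-C2 rises to a double bond, C5-C8 rises to a double bond, and C2-C5 drops to a single bond. The one group that is changed sits directly on C8, an atom whose bonds change: a 3-fluorophenyl group in the 3-fluorophenyl member, a chlorine atom in the chloro member. On the left-hand side it stands on the ring carbon bonded to S7; on the right-hand side it stands on that same carbon, now the end of the diene at C5-C8.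

Lower means further towards the negative; at 1.0 kcal/mol or less apart, two reaction energies are too close to call; one definition serves both members: right-hand side less left-hand side, taken between the separate, relaxed molecules of the two sides; the level B3LYP-D3(BJ)/def2-SVP and electronic energy are common to the four reaction energies; the structures of reactants and products were optimised once, in the gas phase, and both media use them.

For the reaction energy in the gas phase the calculation returns 6.3 kcal/mol for the 3-fluorophenyl member and 1.1 kcal/mol for the chloro member; the two differ by 5.2 kcal/mol, with the chloro member the lower.

The reaction energies in a conductor-like polarizable continuum model of toluene are 8.1 kcal/mol (the 3-fluorophenyl member) and 3.1 kcal/mol (the chloro member); the two differ by 5.0 kcal/mol, with the chloro member the lower.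

Run the chloro member's reaction forwards and the 3-fluorophenyl member's backwards, on paper: the energy of that exchange is the chloro member's reaction energy less the 3-fluorophenyl member's.

The step from the gas phase to the conductor-like model of toluene changes the reaction energy of the 3-fluorophenyl member by +1.8 kcal/mol and that of the chloro member by +2.0 kcal/mol: the difference goes from -5.2 kcal/mol to -5.0 kcal/mol, a change of 0.2 kcal/mol.

Within the class (365 counted pairs from 285 reactions), this change of medium shifts a reaction energy by 1.7 kcal/mol and the difference within a pair by 0.2 kcal/mol, median sizes; in eight pairs out of ten the difference changes by at most 0.5 kcal/mol; a lower member is named in the gas phase in 269 pairs; in the conductor-like model of toluene that member stays lower in 262, gives way in none, and the call is too close in 7; this pair was itself counted.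

In the case of one more pair from this class, estimate the difference in the conductor-like model of toluene by the one in the gas phase; eight times out of ten the two lie within 0.5 kcal/mol; in 262 of the 269 ranked pairs the lower member stays the same; single reaction energies are shifted at least twice as much, 1.7 kcal/mol against 0.2 kcal/mol in the median; the accuracy of the continuum model is not what these counts test.

Held against that rule, this pair's difference changes by 0.2 kcal/mol, within the rule's 0.5 kcal/mol; the ranking is the same both times: the chloro member lies lower in the gas phase and in the conductor-like model of toluene.

How often such an estimate holds was counted on some computed cases of the class; for further cases it may hold less often.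

The gas-phase reaction energies are better taken from ωB97M-V/def2-TZVP, which on the same geometries gives +15.9 kcal/mol for the 3-fluorophenyl member and +11.5 kcal/mol for the chloro member.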